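Two molecules, one drawing: `c1ccc([N+:3](=[CH2:5])[O-:1])cc1.C[CH:4]=[CH2:2]>>C[C@@H:4]1[CH2:5][N:3](c2ccccc2)[O:1][CH2:2]1`. The forecaster's first thought was that C5 and O1 should add across C4 and C2 and close a five-membered ring. As drawn, from left to right, this step is a 1,3-dipolar cycloaddition of a nitrone to an alkene. Partner A is `[CH2:5]=[N+:3]([O-:1])c1ccccc1`, which bears O1, N3 and C5, and partner B is `[CH2:2]=[CH:4]C`, which bears C2 and C4.

I read the drawing for myself. C5 is doubly bonded to N3. N3 carries O1 and the phenyl ring, with the formal plus charge on N3 and the formal minus charge on O1. C4 carries the methyl group, and C2 is the terminal carbon. C5-C4 and O1-C2 are the two bonds that must form. C5-N3 drops to a single bond. C4-C2 drops to a single bond. The new ring runs O1, N3, C5, C4, C2. The phenyl ring stays on N3 and the methyl group stays on C4.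

The forecaster mistook C5 for the nucleophilic end of the dipole, which in a nitrone is the oxygen. It reasoned that C5-C4 should therefore be the more advanced bond, somewhat shorter than O1-C2. The forecaster expected the phenyl group on N3 to soften the barrier by spreading charge in the dipole. The forecaster judged the barrier from the pairing of an unactivated alkene with an aryl nitrone. The forecaster concluded that bond formation should stand midway at the transition state, which it judged central.

I leave the forecast there and go to the calculation, one question at a time. The path has a single stage. The saddle point carries a single imaginary frequency of 389i cm-1. I want the motion in that mode as well. Of the stretching of the two forming bonds in the imaginary mode, C5-C4 makes up 66%.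

I start with the carbon-carbon bond. The optimised structure has C5-C4 at 2.18 Å at the transition state. The forecast of 2.18 Å for C5-C4 came out exactly right, which counts as a hit. Now the bond to oxygen. In the same structure I find O1-C2 at 2.20 Å. The forecast of 2.30 Å for O1-C2 came out 0.10 Å too long, which counts as a hit. Then the closed ring: C5-C4 at 1.55 Å at the product end of the path and O1-C2 at 1.44 Å.

Now I need energies. What follows is electronic energy at ωB97M-V/def2-TZVP on geometries from B3LYP-D3(BJ)/def2-SVP in the gas phase, with each barrier counted from the separated molecules, wherever nothing else is named. For the whole step the calculation has a reaction energy of -38.1 kcal/mol at ωB97M-V/def2-TZVP//B3LYP-D3(BJ)/def2-SVP in the gas phase, in electronic energy, between the separate, relaxed molecules of the two sides. Then the climb, taken apart into its terms. The 11.0 kcal/mol of electronic energy to distort partner A, the 7.4 kcal/mol of electronic energy to distort partner B and the electronic interaction energy of -13.0 kcal/mol between them add up to the barrier of 5.4 kcal/mol in electronic energy above the separated molecules at B3LYP-D3(BJ)/def2-SVP in the gas phase. The electronic distortion energy of partner A at B3LYP-D3(BJ)/def2-SVP in the gas phase, 11.0 kcal/mol, is larger than that of partner B, 7.4 kcal/mol. One barrier remains, the one to set beside the forecast. The calculation puts the step at a barrier of 11.3 kcal/mol at ωB97M-V/def2-TZVP//B3LYP-D3(BJ)/def2-SVP in the gas phase, in electronic energy, above the separated molecules. The blind forecast of 15.5 kcal/mol for the barrier in electronic energy above the separated molecules at ωB97M-V/def2-TZVP//B3LYP-D3(BJ)/def2-SVP in the gas phase came out 4.2 kcal/mol too high.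

How far have the bonds come at the saddle point? The bond orders are of Wiberg's kind, in the IAO basis and the charges are IAO charges, at B3LYP-D3(BJ)/def2-SVP. I find a bond order of 0.38 for C5-C4 at the transition state and a bond order of 0.31 for O1-C2. Beside them stand a bond order of 1.34 for C5-N3, a bond order of 1.55 for C4-C2 and a bond order of 1.22 for N3-O1. I turn these into the way covered. C5-C4 has covered 39% of the way to its product bond order. O1-C2 has covered 32% of the way to its product bond order. The two forming bonds have made 35% of their change in bond order on average. The saddle point also has a synchronicity of 0.91 at the transition state. The blind forecast that the transition state would be central does not hold: the transition state is early.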